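This molecule has two aromatic five-membered rings, a pyrazolone with methyl and phenyl groups on its neighbouring nitrogens and an isoxazole carrying an acyl thiocyanate, joined by one single bond. `[O:4]=[c:7]1n(n([c:9]([c:6]1-[c:2]1[c:1](co[n:10]1)[C:3](SC#N)=[O:5])[CH3:8])C)-c1ccccc1` Start and end are drawn alike, and the job to follow is the turn about C6-C2. What happens here is a rotation about the bond between two aromatic rings, through the plane. Of the four atoms beside the axis, C1 bears an acyl carbon, N10 is bare, C9 bears a methyl group and C7 bears a carbonyl oxygen. A neural network potential named OrbMol v2 yielded both geometries and energies.

The forecaster began with the ring geometry: the bond joined small rings, so the outer angles splayed wide and the groups beside it sat further apart than on larger rings. N10 carried only a lone pair, so the forecaster let the methyl on C9 sit beside it at little cost, perhaps with a weak contact from its hydrogens. All the real crowding was placed on the other side, where the ring carbonyl on C7 met the acyl group on C1. The forecaster judged O4 electron-rich and C3 electrophilic, and leaned O4 toward C3 with the acyl group turned out of the isoxazole plane to keep O5 away from O4. That attraction and the flow of electrons from C6 into the electron-poor isoxazole argued for a fairly small twist, while the contact between O4 and the acyl group ruled out flatness. In the flat form the acyl group had to turn almost perpendicular and O4 had to press on C3, with angles splaying and conjugation across C6-C2 paying back part of the cost. The forecaster therefore settled on a modest barrier, reasoning that the acyl group could give way rather than lock the motion.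

Now for what the calculation found, geometry first and energies after. The potential imitates ωB97M-V with def2-TZVPD. At the transition state C9 faces N10 and C7 faces C1. The torsion C9-C6-C2-C1 is 180° at the transition state. The twist about C6-C2 reads 1° at the saddle, against about 35° at the start and about 40° at the end. On the twist at the start the forecaster offered 45°, which is about 10° too wide. Two edges are worth checking in my notes. On the edge where C9 faces N10, the closest contact at the saddle point is H8···N10 at 2.34 Å; on the edge where C7 faces C1, the closest contact at the transition state is O4···C3 at 2.62 Å. C1-C3 turns as well on the way. At the start C6-C2 is 1.45 Å, at the saddle point 1.46 Å, at the end 1.45 Å. The angle C7-C6-C2 is 122° at the start, 123° in the transition state and 122° at the end.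

Numbers mean gas-phase electronic energy, measured from the starting minimum. The rotation crosses a 3.4 kcal/mol barrier. The path began from a single starting conformer. On the barrier the forecaster said 5.0 kcal/mol, which is 1.6 kcal/mol too high. The end lies at 0.6 kcal/mol against the start, which counts as level. The passage with C9 facing C1 was not computed.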